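`[CH2:2]=[N+:4]=[N-:6].CS/[CH:8]=[CH:1]/C>>CS[C@@H:8]1[N:6]=[N:4][CH2:2][C@H:1]1C`

`[CH2:2]=[N+:4]=[N-:6].C/[CH:1]=[CH:8]/C>>C[C@H:1]1[CH2:2][N:4]=[N:6][C@@H:8]1C`

As drawn, from left to right, either reaction is a 1,3-dipolar cycloaddition of a diazo compound to an alkene.

One group separates the two drawings: C8 bears a methylthio group, attached through sulfur, in the methylthio member and a methyl group in the methyl member. Both members start from diazomethane, with carbon C2, central nitrogen N4 and end nitrogen N6 in a row. The alkene partner has C1 double-bonded to C8, and C1 carries a methyl group in both members, trans to the group on C8. In each member two bonds form, C2-C1 and N6-C8, and no bond breaks as drawn. C2-N4 drops to a single bond, and C1-C8 drops to a single bond. The changed group sits directly on C8, an atom that gains a bond. Each product is a ring of five atoms, C1, C2, N4, N6 and C8, with a double bond between the two nitrogens.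

Every barrier below is an electronic energy at B3LYP-D3(BJ)/def2-SVP; the energies in both media rest on the geometries optimised in the gas phase; the two barriers have one kind of zero: the separated molecules; which barrier is the lower is said only for gaps over 1.0 kcal/mol. In the gas phase one finds a barrier of 13.3 kcal/mol for the methylthio member and of 15.4 kcal/mol for the methyl member; between the two lies a gap of 2.1 kcal/mol, the methylthio member being the lower. In a conductor-like polarizable continuum model of toluene the barrier is 13.9 kcal/mol for the methylthio member and 15.9 kcal/mol for the methyl member: the methylthio member has the lower one, by 2.0 kcal/mol. The methylthio member's barrier moves by +0.6 kcal/mol from the gas phase to the conductor-like model of toluene, the methyl member's by +0.5 kcal/mol; taken as the methyl member's barrier less the methylthio member's, the gap is +2.1 kcal/mol in the gas phase and +2.0 kcal/mol in the conductor-like model of toluene, a move of 0.1 kcal/mol. For the 121 pairs counted in this class, which 138 reactions make up, the same change of medium moves a barrier by 0.5 kcal/mol in the median and a pair's gap by 0.3 kcal/mol, sizes without sign; eight of ten gaps move by 0.6 kcal/mol or less; 101 of the pairs have a gap that is called in the gas phase: in the conductor-like model of toluene the order is kept in 100 of these, turned round in none and too close to call in 1; this pair is one of those counted. For a further pair of this class, carry the gap over from the gas phase to the conductor-like model of toluene unchanged and allow 0.6 kcal/mol, which covers eight cases of ten; against a gap's 0.3 kcal/mol, a barrier's own median move is 0.5 kcal/mol: more, but not twice as much; what is counted is how the change of medium carries through a pair, not the error of the continuum model. This pair's gap moves by 0.1 kcal/mol, within the 0.6 kcal/mol that eight of ten keep; the order of the two holds, with the methylthio member the lower in the gas phase as in the conductor-like model of toluene.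

How often such an estimate holds was counted on some computed cases of the class; for further cases it may hold less often.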